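Start with what sits on the atoms that will react, and keep the drawing in front of you: `COC(=O)[N-:6][N+:5](C)=[CH2:7].CO/[CH:1]=[CH:9]/C>>COC(=O)[N:6]1[N:5](C)[CH2:7][C@H:1](OC)[C@H:9]1C`.

As drawn, from left to right, this step is a 1,3-dipolar cycloaddition of an azomethine imine to an alkene.

In the azomethine imine `[CH2:7]=[N+:5](C)[N-:6]C(=O)OC`, what stands at each reacting end? N6 carries the negative formal charge and a methoxycarbonyl group. Its neighbour N5 carries the positive formal charge and a methyl group, and a double bond ties N5 to C7, a methylene end. And the alkene `C/[CH:9]=[CH:1]/OC`? Its double bond joins C1, which bears a methoxy group and one hydrogen, to C9, which bears a methyl group and one hydrogen, and you read these two groups as trans across it.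

Which bonds must change? Two bonds form: C7-C1 joins the methylene end to the carbon with the methoxy group, and N6-C9 joins the nitrogen with the methoxycarbonyl group to the carbon with the methyl group. C7-N5 drops to a single bond, and C1-C9 drops to a single bond.

What is new in the product `COC(=O)[N:6]1[C@H:9](C)[C@@H:1](OC)[CH2:7][N:5]1C`? You have a saturated five-membered ring of N6, N5, C7, C1 and C9, both formal charges are gone, and C1 and C9 are now stereocentres. The transition state of this step has the exo shape, with the methyl group on C9 as the reference group.

The class here is one where two molecules meet at the saddle point; the barriers stand above the separated molecules, and B3LYP-D3(BJ)/def2-SVP supplied energies, geometries and harmonic frequencies, for ideal gases at 298.15 K, 1 atm each. Three terms lead from the electronic barrier to the free energy of activation: zero-point energy, thermal enthalpy, and minus the temperature times the entropy, each as a change. This step has an electronic barrier of 3.3 kcal/mol; in free energy it stands at 17.1 kcal/mol: a correction of +13.8 kcal/mol. By itself the entropy term is +13.4 kcal/mol: two molecules that moved freely are one unit at the saddle point, and that motion is now vibration. Among 339 steps of this class the correction runs from +14.2 kcal/mol to +16.0 kcal/mol in four cases of five, with +15.1 kcal/mol as its median; the step told here lies under that range. An estimate for a further step of the class: its electronic barrier and 15.1 kcal/mol on top, give or take 0.9 kcal/mol; at least four counted steps in five bear that out. Here: 18.4 kcal/mol by the sum, 17.1 kcal/mol by the calculation: 1.3 kcal/mol apart, outside the margin.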